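`COC[C:1](c1ccoc1)=[O+:5][BH-:4](C)C`

C1 carries a methoxymethyl group and a furan ring and is double-bonded to O5. O5 bears a positive formal charge and is bonded to B4, which bears a negative formal charge, two methyl groups and H4. The step as drawn is `COC[C:1](c1ccoc1)=[O+:5][BH-:4](C)C>>COC[C@H:1](c1ccoc1)[O:5][B:4](C)C`.

The step drawn here, read from left to right, is a hydride shift from boron to carbon in the Lewis adduct of a borane and a carbonyl compound.

B4-H4 breaks, H4-C1 forms, and C1-O5 drops to a single bond. The formal charges on O5 and B4 are gone in the product.

How hard should this be, judged from the structures alone? The forecaster reasoned that boron on O5 would strongly activate C1 toward the hydride. It expected the furan ring to make C1 a little less eager. The forecaster judged that the path across to C1 would force poor orbital overlap and should cost energy.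

And how much energy should the step release? The forecaster reasoned that a charge-separated adduct would give way to a neutral product with a strong boron-oxygen bond. It expected some lost furan conjugation to temper the gain.

How high is the saddle point, then? Barriers are counted from the reactant at its lowest located minimum; unless something else is named they are given in electronic energy, in the gas phase, at ωB97M-V/def2-TZVP//B3LYP-D3(BJ)/def2-SVP. The calculation finds a barrier in electronic energy above the reactant at its lowest located minimum at ωB97M-V/def2-TZVP//B3LYP-D3(BJ)/def2-SVP in the gas phase that comes to 11.9 kcal/mol. On that height, the blind forecast of 16.0 kcal/mol for the barrier in electronic energy above the reactant at its lowest located minimum at ωB97M-V/def2-TZVP//B3LYP-D3(BJ)/def2-SVP in the gas phase lies 4.1 kcal/mol over the calculated value.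

Does the kind of energy move that figure? Going on from the bare value, one meets a barrier in electronic energy with zero-point energy above the reactant at its lowest located minimum at ωB97M-V/def2-TZVP//B3LYP-D3(BJ)/def2-SVP in the gas phase that comes to 11.2 kcal/mol. Next comes a barrier in enthalpy above the reactant at its lowest located minimum at ωB97M-V/def2-TZVP//B3LYP-D3(BJ)/def2-SVP in the gas phase that comes to 10.7 kcal/mol. After that stands a barrier in free energy (harmonic, 1 atm) above the reactant at its lowest located minimum at ωB97M-V/def2-TZVP//B3LYP-D3(BJ)/def2-SVP in the gas phase that comes to 12.3 kcal/mol.

Grimme's treatment of low modes gives each vibration an entropy between that of a harmonic oscillator and that of a free rotor, the softer vibrations lying closer to the rotor, while zero-point energy and enthalpy stay harmonic. That treatment yields a barrier in free energy (low modes after Grimme, 1 atm) above the reactant at its lowest located minimum at ωB97M-V/def2-TZVP//B3LYP-D3(BJ)/def2-SVP in the gas phase that comes to 11.8 kcal/mol. Last, the standard state changes: the harmonic route has a barrier in free energy (harmonic, 1 M) above the reactant at its lowest located minimum at ωB97M-V/def2-TZVP//B3LYP-D3(BJ)/def2-SVP in the gas phase that comes to 12.3 kcal/mol, and Grimme's route has a barrier in free energy (low modes after Grimme, 1 M) above the reactant at its lowest located minimum at ωB97M-V/def2-TZVP//B3LYP-D3(BJ)/def2-SVP in the gas phase that comes to 11.8 kcal/mol.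

From which point is the count taken? The path's own starting minimum offers a barrier in electronic energy above the minimum at the reactant end of the path at ωB97M-V/def2-TZVP//B3LYP-D3(BJ)/def2-SVP in the gas phase that comes to 11.9 kcal/mol.

Where does the step lead? The step has a reaction energy of -37.4 kcal/mol in electronic energy between the minima at the two ends of the path at ωB97M-V/def2-TZVP//B3LYP-D3(BJ)/def2-SVP in the gas phase. Beside it stands a reaction energy of -34.9 kcal/mol in electronic energy between the minima at the two ends of the path at B3LYP-D3(BJ)/def2-SVP in the gas phase. A third figure is a reaction energy of -40.1 kcal/mol in electronic energy between the separate, relaxed molecules of the two sides at ωB97M-V/def2-TZVP//B3LYP-D3(BJ)/def2-SVP in the gas phase. The blind forecast of -32.0 kcal/mol for the reaction energy in electronic energy between the separate, relaxed molecules of the two sides at ωB97M-V/def2-TZVP//B3LYP-D3(BJ)/def2-SVP in the gas phase lies 8.1 kcal/mol over the calculated value.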